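`C1COC([C:4]#[N+:8][S-:9])O1.CS[CH:6]=[CH2:3]>>CS[C@@H:6]1[C:4](C2OCCO2)=[N:8][S:9][CH2:3]1`

`[CH:4]#[N+:8][S-:9].CS[CH:6]=[CH2:3]>>CS[C@H:6]1[CH:4]=[N:8][S:9][CH2:3]1`

Read from left to right, both reactions drawn here are of one class: each is a 1,3-dipolar cycloaddition of a nitrile sulfide to an alkene.

The single change between the two structures is the group on C4: the 1,3-dioxolan-2-yl member carries a 1,3-dioxolan-2-yl ring there, and the hydrogen member carries a hydrogen atom. This ring is saturated and has five members, three carbons and two oxygens, and it is bound to C4 through the carbon that lies between its two oxygens. In each nitrile sulfide, C4 is the carbon end of the chain C4, N8, S9, with a triple bond from C4 to N8, a formal positive charge on N8 and a formal negative charge on S9. The partner in both reactions is methyl vinyl sulfide, whose double bond joins C6, bearing the methylthio group, to the methylene end C3. Two bonds form, C4-C6 and S9-C3, and no bond breaks as drawn. C6-C3 drops to a single bond, and C4-N8 is drawn as a double bond in the products. The changed group therefore sits directly on an atom that gains a bond. Each product is a five-membered dihydroisothiazole ring of C4, N8, S9, C3 and C6, with the methylthio group on C6 and the varied group still on C4.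

Which barrier is the lower is said only for gaps over 1.0 kcal/mol; the geometries come from B3LYP-D3(BJ)/def2-SVP for both levels; for either member a barrier is the height above the separated molecules; the numbers compared are electronic energies in the gas phase. The 1,3-dioxolan-2-yl member comes to a barrier of 2.9 kcal/mol at B3LYP-D3(BJ)/def2-SVP, the hydrogen member to one of 5.9 kcal/mol, a gap of 3.0 kcal/mol with the 1,3-dioxolan-2-yl member as the lower. The 1,3-dioxolan-2-yl member's barrier stands at 6.5 kcal/mol and the hydrogen member's at 8.3 kcal/mol at B3LYP-D3(BJ)/def2-TZVP, a gap of 1.8 kcal/mol with the 1,3-dioxolan-2-yl member as the lower. The change from B3LYP-D3(BJ)/def2-SVP to B3LYP-D3(BJ)/def2-TZVP moves the 1,3-dioxolan-2-yl member's barrier by +3.6 kcal/mol and the hydrogen member's by +2.4 kcal/mol; the hydrogen member's barrier less the 1,3-dioxolan-2-yl member's makes a gap of +3.0 kcal/mol before the change and of +1.8 kcal/mol after, a move of 1.2 kcal/mol. Taking the counted pairs of the class together, 523 pairs of 366 reactions, 2.7 kcal/mol is the median size of a barrier's move and 0.3 kcal/mol that of a gap's; eight of ten gaps move by 0.8 kcal/mol or less; among the 284 pairs with a called gap at B3LYP-D3(BJ)/def2-SVP the order is the same at B3LYP-D3(BJ)/def2-TZVP for 254, the other way round for none and too close to call for 30; this pair is one of those counted. Turning to a further pair of the class, take the gap at B3LYP-D3(BJ)/def2-SVP as the estimate of the gap at B3LYP-D3(BJ)/def2-TZVP, usually to within 0.8 kcal/mol; the barriers themselves move at least twice as far: 2.7 kcal/mol in the median against 0.3 kcal/mol; these numbers leave aside how near either level comes to the truth. For this pair the gap's move is 1.2 kcal/mol: beyond the 0.8 kcal/mol that covers eight cases of ten; the 1,3-dioxolan-2-yl member has the lower barrier at B3LYP-D3(BJ)/def2-SVP and at B3LYP-D3(BJ)/def2-TZVP alike: the order holds.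

How often such an estimate holds was counted on some computed cases of the class; for further cases it may hold less often.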